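`CC[N:6]=[N+:7]=[N-:4].C[C:9](C)=[CH2:1]`

Bonds to be made: N6-C1 forms and N4-C9 forms. Nothing is cleaved outright. The whole labelled step is `CC[N:6]=[N+:7]=[N-:4].C[C:9](C)=[CH2:1]>>CC[N:6]1[N:7]=[N:4][C:9](C)(C)[CH2:1]1`.

Reading the structures: the azide `CC[N:6]=[N+:7]=[N-:4]` carries the ethyl group on N6, N7 is the middle nitrogen with the formal positive charge, and N4 is the terminal nitrogen with the formal negative charge. The alkene `C[C:9](C)=[CH2:1]` has a methylene end, C1, and a carbon with two methyl groups, C9. In this regiochemistry the substituted nitrogen N6 goes to the methylene end, and the terminal N4 goes to the dimethyl carbon. C1-C9 drops to a single bond, and so does N6-N7. The product `CC[N:6]1[CH2:1][C:9](C)(C)[N:4]=[N:7]1` is a five-membered ring with both formal charges gone. At the saddle point the reacting atoms N6, N7, N4, C9 and C1 form a ring of five atoms.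

Note to self on how the numbers were made: the saddle point and the minima on both sides were optimised at B3LYP-D3(BJ)/def2-SVP in the gas phase, and every other level is a single point on those structures. Convention for everything below: energies are given in electronic energy at B3LYP-D3(BJ)/def2-SVP in the gas phase, unless something else is named, and a barrier is counted from the separated molecules.

Questions I want answered. How high is the barrier at the level of the geometries? By how much does the number differ when one of the other five levels is put on the same structures, and in which direction?

Shifts before absolute values, taken level by level. Starting with the other small-basis variant of the same family, set against B3LYP-D3(BJ)/def2-SVP, B3LYP/6-31G(d)//B3LYP-D3(BJ)/def2-SVP raises the barrier, counted from the separated molecules, by 5.9 kcal/mol, both in electronic energy in the gas phase (this shift includes the effect of dropping the dispersion correction). Keeping the name of the geometry level but with the triple-zeta basis, set against B3LYP-D3(BJ)/def2-SVP, B3LYP-D3(BJ)/def2-TZVP//B3LYP-D3(BJ)/def2-SVP raises the barrier, counted from the separated molecules, by 4.1 kcal/mol, both in electronic energy in the gas phase. Next level in the triple-zeta group: set against B3LYP-D3(BJ)/def2-SVP, M06-2X/def2-TZVP//B3LYP-D3(BJ)/def2-SVP raises the barrier, counted from the separated molecules, by 8.3 kcal/mol, both in electronic energy in the gas phase. Then, still triple-zeta, set against B3LYP-D3(BJ)/def2-SVP, ωB97M-V/def2-TZVP//B3LYP-D3(BJ)/def2-SVP raises the barrier, counted from the separated molecules, by 6.1 kcal/mol, both in electronic energy in the gas phase. For the remaining level, set against B3LYP-D3(BJ)/def2-SVP, ωB97X-D/def2-SVP//B3LYP-D3(BJ)/def2-SVP raises the barrier, counted from the separated molecules, by 4.0 kcal/mol, both in electronic energy in the gas phase.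

Now the barriers themselves, same order of levels, starting from the geometry level: with the saddle point and the minima on both sides kept as optimised at B3LYP-D3(BJ)/def2-SVP, the barrier in electronic energy above the separated molecules in the gas phase comes to 15.5 kcal/mol at B3LYP-D3(BJ)/def2-SVP, 21.4 kcal/mol at B3LYP/6-31G(d), 19.6 kcal/mol at B3LYP-D3(BJ)/def2-TZVP, 23.9 kcal/mol at M06-2X/def2-TZVP, 21.6 kcal/mol at ωB97M-V/def2-TZVP and 19.5 kcal/mol at ωB97X-D/def2-SVP.

What about the energy of the ring closure as a whole? For the geometry level the calculation finds a reaction energy of -28.5 kcal/mol in electronic energy between the separate, relaxed molecules of the two sides at B3LYP-D3(BJ)/def2-SVP in the gas phase. The first single point yields a reaction energy of -23.6 kcal/mol in electronic energy between the separate, relaxed molecules of the two sides at B3LYP/6-31G(d)//B3LYP-D3(BJ)/def2-SVP in the gas phase. With the triple-zeta basis comes a reaction energy of -22.0 kcal/mol in electronic energy between the separate, relaxed molecules of the two sides at B3LYP-D3(BJ)/def2-TZVP//B3LYP-D3(BJ)/def2-SVP in the gas phase. The following level has a reaction energy of -28.7 kcal/mol in electronic energy between the separate, relaxed molecules of the two sides at M06-2X/def2-TZVP//B3LYP-D3(BJ)/def2-SVP in the gas phase. Then there is a reaction energy of -32.0 kcal/mol in electronic energy between the separate, relaxed molecules of the two sides at ωB97M-V/def2-TZVP//B3LYP-D3(BJ)/def2-SVP in the gas phase. The final entry for my notes is a reaction energy of -35.5 kcal/mol in electronic energy between the separate, relaxed molecules of the two sides at ωB97X-D/def2-SVP//B3LYP-D3(BJ)/def2-SVP in the gas phase.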